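Can you walk me through these two reactions, from what changes in each drawing to what the calculation says about them?

Call `C1[NH:1][CH:5]1[OH:6].[N:13]#[N:7]>>C([NH:1]/[N:13]=[N:7]\[H])[CH:5]=[O:6]` the first reaction and `[H]/N=[CH:12]\[C:11](=C)C.N[CH:14]=[O:10]>>[H]/N=[CH:12]\[O:10][CH:14](N)[C:11](=C)C` the second. We begin with the named atoms, one molecule at a time, and each label stays with its own reaction.

Look at the ring molecule in the opening drawing. Its three ring atoms are N1, C5 and an unlabelled methylene carbon. N1 is the ring nitrogen, and it carries one hydrogen of its own. C5 is a ring carbon bonded to N1, and it carries a hydrogen and a hydroxyl group. O6 is the oxygen of that hydroxyl group, and H6 is the hydrogen on O6. The partner is dinitrogen: N13 and N7 are joined by a triple bond, and neither bears anything else.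

Now read the product side of the same drawing. The ring is gone. An open chain runs from C5 through the methylene carbon to N1, and on through N13 to N7. C5 now carries its hydrogen and a double bond to O6, which makes an aldehyde group at one end of the chain. The former H6 is bonded to N7 at the other end, and N1 still has its own hydrogen.

Four bonds are made or broken here. O6-H6 breaks and N7-H6 forms, and H6 has moved from oxygen to the outer nitrogen. N1-C5 breaks, and the ring is open. N1-N13 forms, and the ring nitrogen is now joined to the former dinitrogen. Two other bonds change order: C5-O6 rises to a double bond, and N13-N7 drops to a double bond from the triple bond of dinitrogen. In the transition state the reacting atoms form a ring of six atoms: N1, C5, O6, H6, N7 and N13. What is new at the end is a row of three nitrogens and the aldehyde group.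

The second reaction has no ring anywhere in its drawing. C12 is a carbon with a double bond to a nitrogen, and that nitrogen carries a hydrogen; C12 also has a hydrogen of its own. C11 is the carbon bonded to C12, and it bears a methyl group and a double bond to a methylene end. In the partner, C14 is a carbon that bears a hydrogen, an amino group and a double bond to the oxygen O10, which makes it an amide group.

On the product side, C12 still has its double bond to nitrogen, and it is now bonded to O10. O10 links C12 to C14. C14 bears its hydrogen, its amino group, O10 and C11, all through single bonds. C11 keeps its methyl group and its methylene end.

Three bonds are made or broken. C11-C12 breaks. C11-C14 forms, and C12-O10 forms. One further bond changes order: C14-O10 drops to a single bond. In the end C11 has moved from C12 to C14, and C12 has picked up O10 in its place. In the transition state the reacting atoms form a ring of four atoms: C11, C12, O10 and C14.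

Now compare the drawings. In each reaction a carbon-oxygen bond changes its order: a single bond becomes double in the first reaction, and a double bond becomes single in the second. In each reaction both new bonds run between the partners. The new bonds themselves are of different kinds: one between nitrogens and one between nitrogen and hydrogen in the first reaction, one between carbons and one between carbon and oxygen in the second. The first reaction opens a ring, and the second breaks a carbon-carbon bond in an open chain.

Keep your eye on the atoms at the changing bonds in both drawings: in the first reaction a hydrogen is among the atoms whose bonds form or break, in the second reaction none is; both start from two molecules and end as one; the two are paired because their electronic barriers lie within 5.0 kcal/mol, their heavy atoms within three, they share no molecule and are not of one class.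

The level is ωB97M-V/def2-TZVP on geometries from B3LYP-D3(BJ)/def2-SVP in the gas phase throughout; each barrier is counted from the separated molecules. A frequency calculation at B3LYP-D3(BJ)/def2-SVP gives the zero-point and thermal terms; the temperature is 298.15 K.

The barrier of the first reaction, kind by kind, in kcal/mol: 85.9 (electronic energy), 84.6 (with zero-point energy), 83.7 (enthalpy), 94.1 (free energy, harmonic, 1 atm), 92.2 (free energy, low modes after Grimme, 1 M).

The barrier of the second reaction, kind by kind, in kcal/mol: 81.8 (electronic energy), 81.4 (with zero-point energy), 80.8 (enthalpy), 93.4 (free energy, harmonic, 1 atm), 91.9 (free energy, low modes after Grimme, 1 M).

From 1 atm to 1 M both free-energy barriers fall by 1.9 kcal/mol at 298.15 K (RT ln 24.46): in each reaction two molecules become one saddle point. Apart from the standard state, the last step moves the first reaction's barrier by about 0.0 and the second's by about +0.3 kcal/mol: the low modes' treatment after Grimme.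

The first reaction's barrier is the higher by 4.1 kcal/mol in electronic energy; in free energy (low modes after Grimme, 1 M) no more than 1.0 kcal/mol lies between the two. Zero-point energy gives -0.9, the step to enthalpy -0.3, the step to free energy -2.2 and the last step -0.4 kcal/mol to the first reaction's barrier less the second's: in sum -3.8 kcal/mol, from +4.1 kcal/mol in electronic energy to +0.3 kcal/mol in free energy (low modes after Grimme, 1 M); a plus raises the first reaction's barrier against the second's. The largest of the four parts is that of the step to free energy; that step leads in 42 of every 100 pairs of this kind (a hydrogen at the changing bonds in one reaction alone; both from two molecules to one) chosen as this one is, computed alike, in which one step leads at all. From enthalpy to free energy (harmonic, 1 atm) the second reaction's barrier shifts by +12.6 and the first reaction's by +10.4 kcal/mol; 2.2 kcal/mol lies between the two steps, and the higher one is the second reaction's. Of the first reaction's step of +10.4 kcal/mol from enthalpy to free energy (harmonic, 1 atm), translation gives +10.4, rotation +2.0, the vibrations -2.0 kcal/mol. The second reaction's step from enthalpy to free energy (harmonic, 1 atm), +12.6 kcal/mol, by its parts: +10.7 from translation, +5.5 from rotation, -3.6 kcal/mol from vibrations. From the motion of whole molecules (translation and rotation) come 3.8 kcal/mol between the two steps, and 1.6 kcal/mol of that is taken back by the vibrations; in 82 of 100 pairs of this kind in which this step leads the larger of the two differences comes from the motion of whole molecules. As in 67 of 100 pairs of this kind, the reaction with a hydrogen among the atoms whose bonds form or break has the lower zero-point step; this share is counted over all pairs of the kind, and asks only which zero-point step is the lower.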